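Which bonds have to be made and broken in `CC(=O)/[CH:6]=[N+:5](/C)[O-:2].CC[C:3]#[CH:4]>>CC[C:3]1=[CH:4][O:2][N:5](C)[C@@H:6]1C(C)=O`? Two bonds form, C6-C3 and O2-C4. C6-N5 drops to a single bond. C3-C4 drops from a triple to a double bond. No bond vanishes outright in the drawing. In the drawn product C3, C4, O2, N5 and C6 stand in a ring of five atoms. As drawn, from left to right, this step is a 1,3-dipolar cycloaddition of a nitrone to an alkyne.

What has to be known before any energy is trusted? To begin with, where the structures come from. The saddle point and the minima on both sides were optimised at B3LYP-D3(BJ)/def2-SVP, and every other level here is a single point on those geometries. Three questions stay open. How high is the barrier at the geometry's own level? What do the other levels give for this saddle point? How far does each of them stand from the geometry's own level?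

Unless something else is named, an energy here is an electronic energy at B3LYP-D3(BJ)/def2-SVP in the gas phase and a barrier is counted from the separated molecules. For this step the calculation arrives at an 8.6 kcal/mol barrier in electronic energy above the separated molecules at B3LYP-D3(BJ)/def2-SVP in the gas phase. Three of the other levels share a basis set, and they come next. The opening one of these shows a 16.0 kcal/mol barrier in electronic energy above the separated molecules at B3LYP/6-31G(d)//B3LYP-D3(BJ)/def2-SVP in the gas phase. The second has a 7.8 kcal/mol barrier in electronic energy above the separated molecules at B3LYP-D3(BJ)/6-31G(d)//B3LYP-D3(BJ)/def2-SVP in the gas phase. The third yields a 9.7 kcal/mol barrier in electronic energy above the separated molecules at M06-2X/6-31G(d)//B3LYP-D3(BJ)/def2-SVP in the gas phase. Keeping that functional and changing the basis set, the calculation reaches a 14.2 kcal/mol barrier in electronic energy above the separated molecules at M06-2X/def2-TZVP//B3LYP-D3(BJ)/def2-SVP in the gas phase. The remaining level has a functional and a basis set of its own, and it comes to a 14.0 kcal/mol barrier in electronic energy above the separated molecules at ωB97X-D/6-311+G(d,p)//B3LYP-D3(BJ)/def2-SVP in the gas phase.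

And the other end of the path? The same six levels can be asked about the energy of the whole step. The geometry's own level comes with a reaction energy of -46.7 kcal/mol in electronic energy between the separate, relaxed molecules of the two sides at B3LYP-D3(BJ)/def2-SVP in the gas phase. In the order used for the barriers, next stands a reaction energy of -40.4 kcal/mol in electronic energy between the separate, relaxed molecules of the two sides at B3LYP/6-31G(d)//B3LYP-D3(BJ)/def2-SVP in the gas phase. After it the calculation has a reaction energy of -48.2 kcal/mol in electronic energy between the separate, relaxed molecules of the two sides at B3LYP-D3(BJ)/6-31G(d)//B3LYP-D3(BJ)/def2-SVP in the gas phase. The third single point carries a reaction energy of -53.4 kcal/mol in electronic energy between the separate, relaxed molecules of the two sides at M06-2X/6-31G(d)//B3LYP-D3(BJ)/def2-SVP in the gas phase. Then comes a reaction energy of -46.0 kcal/mol in electronic energy between the separate, relaxed molecules of the two sides at M06-2X/def2-TZVP//B3LYP-D3(BJ)/def2-SVP in the gas phase. The series closes with a reaction energy of -46.9 kcal/mol in electronic energy between the separate, relaxed molecules of the two sides at ωB97X-D/6-311+G(d,p)//B3LYP-D3(BJ)/def2-SVP in the gas phase.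

How far does each barrier stand from the one at the geometry's own level? Begin again with the three levels on the shared basis set. Set against B3LYP-D3(BJ)/def2-SVP, B3LYP/6-31G(d)//B3LYP-D3(BJ)/def2-SVP raises the barrier, counted from the separated molecules, by 7.4 kcal/mol; both barriers are in electronic energy in the gas phase. For the second of them, set against B3LYP-D3(BJ)/def2-SVP, B3LYP-D3(BJ)/6-31G(d)//B3LYP-D3(BJ)/def2-SVP moves the barrier, counted from the separated molecules, by 0.8 kcal/mol: the two values count as about the same; both barriers are in electronic energy in the gas phase. For the third, set against B3LYP-D3(BJ)/def2-SVP, M06-2X/6-31G(d)//B3LYP-D3(BJ)/def2-SVP raises the barrier, counted from the separated molecules, by 1.1 kcal/mol; both barriers are in electronic energy in the gas phase. Now the two remaining levels. For the one that keeps the third level's functional, set against B3LYP-D3(BJ)/def2-SVP, M06-2X/def2-TZVP//B3LYP-D3(BJ)/def2-SVP raises the barrier, counted from the separated molecules, by 5.6 kcal/mol; both barriers are in electronic energy in the gas phase. And for the one still open, set against B3LYP-D3(BJ)/def2-SVP, ωB97X-D/6-311+G(d,p)//B3LYP-D3(BJ)/def2-SVP raises the barrier, counted from the separated molecules, by 5.4 kcal/mol; both barriers are in electronic energy in the gas phase.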